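`Br[C:8]#[N+:6][O-:5].CC(C)(C)[C:7](c1ncco1)=[S:9]>>CC(C)(C)[C@@:7]1(c2ncco2)[O:5][N:6]=[C:8](Br)[S:9]1`

`Br[C:8]#[N+:6][O-:5].CC[C:7](C(C)(C)C)=[S:9]>>CC[C@@:7]1(C(C)(C)C)[O:5][N:6]=[C:8](Br)[S:9]1`

The two reactions shown share their class: either one, taken from left to right as drawn, is a 1,3-dipolar cycloaddition of a nitrile oxide to a thiocarbonyl group.

The single change between the two structures is the group on C7: an oxazol-2-yl ring, joined through the ring carbon that lies between its nitrogen and its oxygen, in the oxazol-2-yl member, and an ethyl group, joined through its methylene carbon, in the ethyl member. On the left-hand side of each reaction stand two molecules. One is the same in both members: the nitrile oxide, a chain of bromine, C8, N6 and O5, with a triple bond between C8 and N6, a positive formal charge on N6 and a negative formal charge on O5. The other is the thiocarbonyl compound, in which C7 bears a double bond to S9, a tert-butyl group and the group that varies. On the right-hand side of each reaction stands one molecule, with a five-membered ring of C7, O5, N6, C8 and S9. Two bonds are new there: C8-S9 and O5-C7. C8-N6 is a double bond on that side, S9-C7 drops to a single bond, and the formal charges on N6 and O5 are gone. The group that varies sits directly on C7 on both sides: on the left-hand side on the carbon doubly bonded to S9, on the right-hand side on the ring carbon bonded to S9 and O5.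

A difference of 1.0 kcal/mol or less is too close to call; above that, the lower reaction energy is the more negative or less positive one; right-hand side less left-hand side, taken between the separate, relaxed molecules of the two sides: that is either member's reaction energy; the reaction energies compared are electronic ones, for the gas phase; the structures of reactants and products were optimised once, at B3LYP-D3(BJ)/def2-SVP, and both levels use them.

Taken at B3LYP-D3(BJ)/def2-SVP, the reaction energy is -43.0 kcal/mol in the oxazol-2-yl member's case and -48.2 kcal/mol in the ethyl member's: a difference of 5.2 kcal/mol, and the ethyl member lies lower.

At B3LYP-D3(BJ)/def2-TZVP the oxazol-2-yl member shows a reaction energy of -40.9 kcal/mol, the ethyl member one of -46.0 kcal/mol: a difference of 5.1 kcal/mol, and the ethyl member lies lower.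

The difference, the ethyl member's reaction energy less the oxazol-2-yl member's, is itself a reaction energy: that of a formal exchange, the ethyl member's reaction run forwards and the oxazol-2-yl member's run backwards.

The shifts from B3LYP-D3(BJ)/def2-SVP to B3LYP-D3(BJ)/def2-TZVP are +2.1 kcal/mol (the oxazol-2-yl member) and +2.2 kcal/mol (the ethyl member); the difference was -5.2 kcal/mol and becomes -5.1 kcal/mol: a change of 0.1 kcal/mol.

In this class, where 83 pairs of 59 reactions are counted, 0.5 kcal/mol is the median size of a difference's change, 2.0 kcal/mol that of a reaction energy's shift; in eight pairs out of ten the change is 0.8 kcal/mol or less; a lower member is named at B3LYP-D3(BJ)/def2-SVP in 55 pairs; at B3LYP-D3(BJ)/def2-TZVP that member stays lower in 50, gives way in none, and the call is too close in 5; the pairs counted for the class include this pair.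

Looking ahead to the next pair of this class, carry the difference at B3LYP-D3(BJ)/def2-SVP over unchanged; eight times out of ten the difference at B3LYP-D3(BJ)/def2-TZVP lies within 0.8 kcal/mol of that; in 50 of the 55 ranked pairs the lower member stays the same; single reaction energies are shifted at least twice as much, 2.0 kcal/mol against 0.5 kcal/mol in the median; whether either level is right in itself, these counts do not say.

This pair: a change of 0.1 kcal/mol in the difference, within the 0.8 kcal/mol that covers eight pairs in ten; the ethyl member stays the lower member, at B3LYP-D3(BJ)/def2-SVP and at B3LYP-D3(BJ)/def2-TZVP.

How often such an estimate holds was counted on some computed cases of the class; for further cases it may hold less often.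

On the same geometries the more reliable ωB97M-V/def2-TZVP gives reaction energies of -52.1 kcal/mol for the oxazol-2-yl member and -55.2 kcal/mol for the ethyl member.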